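Reactant end of the path, where no bond has started to change and the two molecules are still separate: `COC(=O)[CH:4]=[N+:9]=[N-:6].CN(C)[CH:3]=[CH2:1]>>COC(=O)[C@H:4]1[N:9]=[N:6][C@H:3](N(C)C)[CH2:1]1`. As drawn, from left to right, this step is a 1,3-dipolar cycloaddition of a diazo compound to an alkene.

Take the diazo compound. It is a methyl ester: C4 carries one hydrogen and the ester group, so the carbonyl carbon stands right next to this reacting carbon. C4 is double-bonded to N9, which has the formal positive charge. N9 is double-bonded in turn to the end nitrogen N6, which has the formal negative charge. Neither nitrogen bears a substituent. The reacting unit on this side is therefore the chain of three atoms C4, N9 and N6, with the ester group hanging from its carbon end.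

Now the alkene. C3 and C1 are joined by the double bond. C3 carries one hydrogen and the dimethylamino group, whose nitrogen is bonded directly to C3. C1 is a plain methylene end with two hydrogens and no substituent.

Next, the pairing as drawn. The ester-bearing carbon meets the methylene end: C4-C1 forms. The end nitrogen meets the amine-bearing carbon: N6-C3 forms. Those are the two new bonds. C1-C3 drops to a single bond, and C4-N9 drops to a single bond. N9 and N6 are drawn doubly bonded on both sides of the arrow. The formal charges of the diazo group are gone in the drawn product, which is neutral.

Walking round the product gives a five-membered ring: C4, N9, N6, C3, C1 and back to C4. C4 keeps its hydrogen and the ester group, and C3 keeps its hydrogen and the dimethylamino group. Both are drawn as stereocentres. C1 is now a ring methylene standing between these two substituted carbons, and the two ring nitrogens form the other link between them.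

Between the two ends of the path lies the saddle point. There the reacting atoms form a ring of five atoms, and the ester carbonyl group is s-trans to the reacting C4-N9 double bond beside it. What I want to pin down for this step: how far have C4-C1 and N6-C3 come at that point, and where does that place it among its like?

How far a bond has come means the share that it has made of its change in Wiberg bond order between the path's two ends; energies are electronic, at B3LYP-D3(BJ)/def2-SVP, in the gas phase, counted from the complex of the two partners. The step has a barrier of 25.0 kcal/mol and a reaction energy of -15.1 kcal/mol. The saddle point in numbers: C4-C1 2.13 Å (bond order 0.41) and N6-C3 2.34 Å (bond order 0.29). At the saddle point the two forming bonds have come 36% of their way on the mean; its class, 657 steps computed alike, has a median of 34%, with eight of ten from 27% to 39%: this step lies inside that span. Halved at the median of their reaction energies, -23.3 kcal/mol, these steps show a median of 32% at the saddle points of the more downhill half and of 37% in the other half: in this class the bonds have come less far at the saddle points of the more downhill steps; this step is of the less downhill half. Beside two other classes computed alike, from the most downhill on, each with its median reaction energy and the median of how far the bonds have come at its saddle points: 273 steps of the kind a 1,3-dipolar cycloaddition of a nitrile imine to an alkene: -56.0 kcal/mol, 23%; this step's own class, 657 steps: -23.3 kcal/mol, 34%; 382 steps of the kind an azide-tetrazole ring closure: +0.9 kcal/mol, 36%. A next step of this step's class has 7 points to allow for around the class's median: eight of ten or more of its steps keep within that; less far the more downhill that next step is. For steps of this kind the more reliable ωB97M-V/def2-TZVP puts the reaction energy about 8 kcal/mol lower than B3LYP-D3(BJ)/def2-SVP does, which would make it about -23 kcal/mol for this step. At ωB97M-V/def2-TZVP the median reaction energy for this step's class would be about -31 kcal/mol in place of -23.3 kcal/mol. At ωB97M-V/def2-TZVP the median reaction energy for the azide-tetrazole ring closure would be about -5 kcal/mol in place of +0.9 kcal/mol, so over half of the steps counted for it are downhill, not uphill.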